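`N#C[C:9]1(C#N)[CH2:1][N:5]1c1ccco1`

The reactant carries a three-membered ring of one nitrogen and two carbons. Two cyano groups sit on one ring carbon, the other ring carbon is a methylene, and the nitrogen carries a furan ring, attached through the furan carbon next to its oxygen. In the labels, C9 holds the two cyano groups, C1 is the methylene and N5 holds the furan ring. The step as drawn is `N#C[C:9]1(C#N)[CH2:1][N:5]1c1ccco1>>N#C[C-:9](C#N)[N+:5](c1ccco1)=[CH2:1]`. The step drawn here, read from left to right, is a ring opening of an aziridine to an azomethine ylide. Comparing the two sides, C9-C1 breaks and N5-C1 rises to a double bond. The drawn product has a formal positive charge on N5 and a formal negative charge on C9, which keeps both cyano groups.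

How high is the saddle point between these two structures? One saddle point can be quoted in several kinds of energy, so which number is "the barrier", and how far apart do those numbers lie? Where does the step end, measured from its start?

An energy needs a convention: barriers are counted from the reactant at its lowest located minimum; unless something else is named they are given in electronic energy, in the gas phase, at ωB97M-V/def2-TZVP//B3LYP-D3(BJ)/def2-SVP. On this footing the saddle point presents a 34.5 kcal/mol barrier in electronic energy above the reactant at its lowest located minimum at ωB97M-V/def2-TZVP//B3LYP-D3(BJ)/def2-SVP in the gas phase. Zero-point energy is the first term to enter, and the climb comes out as a 33.1 kcal/mol barrier in electronic energy with zero-point energy above the reactant at its lowest located minimum at ωB97M-V/def2-TZVP//B3LYP-D3(BJ)/def2-SVP in the gas phase. For this correction alone, going from electronic energy to electronic energy with zero-point energy at B3LYP-D3(BJ)/def2-SVP in the gas phase lowers the barrier, counted from the reactant at its lowest located minimum, by 1.4 kcal/mol. The next kind of energy is enthalpy, which brings a 33.2 kcal/mol barrier in enthalpy above the reactant at its lowest located minimum at ωB97M-V/def2-TZVP//B3LYP-D3(BJ)/def2-SVP in the gas phase. For that correction, going from electronic energy to enthalpy at B3LYP-D3(BJ)/def2-SVP in the gas phase lowers the barrier, counted from the reactant at its lowest located minimum, by 1.3 kcal/mol. Free energy in the harmonic treatment comes next, with a 32.8 kcal/mol barrier in free energy (harmonic, 1 atm) above the reactant at its lowest located minimum at ωB97M-V/def2-TZVP//B3LYP-D3(BJ)/def2-SVP in the gas phase. For this correction, going from electronic energy to free energy (harmonic, 1 atm) at B3LYP-D3(BJ)/def2-SVP in the gas phase lowers the barrier, counted from the reactant at its lowest located minimum, by 1.7 kcal/mol. Treating the low modes after Grimme yields a 32.9 kcal/mol barrier in free energy (low modes after Grimme, 1 atm) above the reactant at its lowest located minimum at ωB97M-V/def2-TZVP//B3LYP-D3(BJ)/def2-SVP in the gas phase.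

The standard state of a free energy for a dissolved species is the fixed reference concentration at which that free energy is quoted, in place of a fixed reference pressure. The harmonic treatment on this concentration basis gives a 32.8 kcal/mol barrier in free energy (harmonic, 1 M) above the reactant at its lowest located minimum at ωB97M-V/def2-TZVP//B3LYP-D3(BJ)/def2-SVP in the gas phase. With the low modes after Grimme, the calculation arrives at a 32.9 kcal/mol barrier in free energy (low modes after Grimme, 1 M) above the reactant at its lowest located minimum at ωB97M-V/def2-TZVP//B3LYP-D3(BJ)/def2-SVP in the gas phase.

The step then ends at the opened structure. The path shows a 0.7 kcal/mol reaction energy in electronic energy between the minima at the two ends of the path at B3LYP-D3(BJ)/def2-SVP in the gas phase. The step has a 9.7 kcal/mol reaction energy in electronic energy between the minima at the two ends of the path at ωB97M-V/def2-TZVP//B3LYP-D3(BJ)/def2-SVP in the gas phase.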